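A furan ring that bears a methylthio group beside its ring oxygen meets an aldehyde whose carbonyl carbon carries a cyclopropyl ring.

`CS[c:1]1o[cH:5][cH:2][cH:9]1.C1CC1[CH:7]=[O:4]>>CS[C@:1]12O[C@H:5]([CH:2]=[CH:9]1)[C@@H:7](C1CC1)[O:4]2`

Two bonds form, C5-C7 and C1-O4, and they close an oxygen-bridged bicycle with two ring oxygens. The reacting atoms form a ring of six atoms at the exo transition state. In the calculation, at the reactant end of the path the two partners lie side by side in one complex.

In e, and in the order reactant end of the path, transition state, product end, the labelled atoms bear these IAO charges, at B3LYP-D3(BJ)/def2-SVP: C5 0.01, 0.04, 0.07; C2 -0.21, -0.13, -0.16; C9 -0.19, -0.16, -0.16; C1 0.03, 0.17, 0.28; C7 0.27, 0.14, 0.08; O4 -0.39, -0.53, -0.42.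

O4 is the carbonyl oxygen of the aldehyde, and in the product it is a ring oxygen between C7 and C1. The computed charges show that O4 is more negative at the transition state than at either end of the path: by 0.14 e than at the reactant end, by 0.11 e than at the product end.

C7 is the carbonyl carbon, bonded to O4 and to the cyclopropyl ring. The two largest shifts toward negative charge among the labelled atoms on the way to the transition state are O4's and C7's: 0.14 e and 0.13 e.

C1 is the furan carbon that holds the methylthio group and sits next to the ring oxygen. Among the labelled atoms C1 has become more positive by 0.14 e on the way to the transition state, more than any other.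

Once more in the order reactant end of the path, transition state, product end, the bonds that change have these Wiberg orders (IAO basis, at B3LYP-D3(BJ)/def2-SVP): C5-C7 0.01, 0.66, 0.93; C1-O4 0.00, 0.32, 0.89; C2-C9 1.26, 1.66, 1.91; C5-C2 1.63, 1.15, 1.00; C9-C1 1.59, 1.19, 0.97; C7-O4 1.88, 1.29, 0.94.

C5 is the furan carbon with a hydrogen on the other side of the ring oxygen, and its new bond joins it to C7. Of the bonds that form or break, C5-C7, which forms, has come furthest at the transition state, 70% of its change in bond order, and C1-O4, which forms, least, 36%.

The Wiberg orders of an atom's own changing bonds, summed at the reactant end of the path, then at the transition state, then at the product end: O4 (C1-O4 and C7-O4): 1.88, 1.61, 1.83, with its lowest value at the transition state; C7 (C5-C7 and C7-O4): 1.89, 1.95, 1.87, with less than 0.10 between the three; C1 (C1-O4 and C9-C1): 1.59, 1.51, 1.86, with a value at the transition state that is neither its lowest nor its highest by as much as 0.10.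

Lowest at the transition state, by 0.10 or more against both ends, in 95, neither lowest nor highest by that much in 5, highest in 0: that is how the sum of the orders of an atom's changing bonds stands in every 100 labelled atoms, in the steps computed for this set as this one was, that have two or more such bonds and are more negative at the transition state than at either end of the path; O4 is among the 95 with the lowest sum at the transition state.

For the addition of the aldehyde across the furan ring at C5 and C1 the calculation gives a barrier of 24.3 kcal/mol in electronic energy above the separated molecules at ωB97M-V/def2-TZVP//B3LYP-D3(BJ)/def2-SVP in the gas phase.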